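The question is how high the barrier of the step `c12c(cccc2)ccc(c1N([C:1]([O:4][C:3](C)(C)[CH3:2])=[O:9])c1c(OC)ccc2ccccc12)OC>>COc1ccc2c(c1N(c1c(ccc3c1cccc3)OC)[C:1](=[O:4])[OH:9])cccc2.C[C:3](=[CH2:2])C` lies and how long O4-C3 and C2-H2 are at its transition state.

On seeing the structures, the forecaster pictured a concerted elimination through a cyclic transition state in which O9 would take H2 from C2. The forecaster reasoned that a tertiary C3 would bear positive charge well. It expected a strongly asynchronous transition state with ion-pair character. A tert-butyl-cation-like fragment should pair with a carbamate-like anion. The forecaster concluded that O4-C3 should be stretched beyond an ordinary single bond and that the proton transfer should be less advanced. C2-H2 was expected to lengthen moderately. The forecaster judged that the nitrogen could donate into the carbonyl and that O9 would be a reasonable proton acceptor. The forecaster reasoned that nothing would stabilise the separated charges in the gas phase. It also thought that counting electronic energy alone would add a little. The forecaster inferred from this one figure for the barrier and one length for each of the two breaking bonds.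

This is a loss of isobutene from a tert-butyl carbamate.

In the drawn reactant, C1 carries the nitrogen, O9 and O4, and O4 is bonded to C3, which bears three methyl groups, one of them C2 with H2. Three bonds are marked as changing: O9-H2 forms, O4-C3 breaks and C2-H2 breaks. C1-O9 drops to a single bond, C1-O4 turns into a double bond and C3-C2 rises to a double bond. In the products the former H2 is bonded to O9 of the carbamic acid, beside isobutene.

The scale is gas-phase electronic energy, from the starting minimum.

The source of geometries and energies is OrbMol v2, which is a neural network potential. The potential approximates ωB97M-V with def2-TZVPD. A small network taught on like steps at the potential's target DFT level adjusted the electronic energies and left the geometries unchanged.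

This step has a barrier that comes to 43.2 kcal/mol. The blind guess of 40.0 kcal/mol for the barrier lies 3.2 kcal/mol under the calculated value. A single initial conformer underlies the barrier.

For the overall step the calculation gives a 12.3 kcal/mol reaction energy between the two end minima, with the products still together as one complex.

Now the geometry. The forming bond appears as O9-H2 measuring 1.37 Å at the saddle point, and as O9-H2 measuring 0.98 Å at the product end of the path.

Next come the bond orders. Bond orders are of Wiberg's kind, taken from GFN2-xTB. The three marked bonds show a bond order of 0.31 for O9-H2 in the transition state, a bond order of 0.24 for O4-C3 and a bond order of 0.52 for C2-H2. The remaining three show a bond order of 1.34 for C1-O9, a bond order of 1.42 for C1-O4 and a bond order of 1.36 for C3-C2.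

Two lengths remain. The breaking bond to oxygen appears as O4-C3 measuring 1.46 Å at the reactant end of the path, and as O4-C3 measuring 2.13 Å in the transition structure. The guess of 2.35 Å for O4-C3 is 0.22 Å longer than the calculated value.

The breaking bond to hydrogen appears as C2-H2 measuring 1.09 Å at the path's reactant end, and as C2-H2 measuring 1.27 Å in the transition structure. The forecast of 1.28 Å for C2-H2 is 0.01 Å longer than the calculated value. Zero-point energy is not part of the electronic energies, while a hydrogen moves in this step.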